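The forecaster could see the structures and the bonds that change, and it could see no number of the calculation. The reaction as drawn is `O=[N+]([O-])c1cccc([N:9]=[N+:8]=[N-:6])c1.CO[C:4]#[CH:3]>>CO[c:4]1[n:9](-c2cccc([N+](=O)[O-])c2)[n:8][n:6][cH:3]1`. As drawn, from left to right, this step is a 1,3-dipolar cycloaddition of an azide to an alkyne. Partner A is `[N-:6]=[N+:8]=[N:9]c1cccc([N+](=O)[O-])c1`, which bears N6, N8 and N9, and partner B is `[CH:3]#[C:4]OC`, which bears C3 and C4.

What can be read off the drawing? N9 carries the aryl ring with its nitro group, C4 carries the methoxy group, and C3 carries a hydrogen. Two bonds form, N9-C4 and N6-C3, and the product ring holds five atoms: N9, N8, N6, C3 and C4.

What did the forecaster make of these structures? It reasoned that the methoxy group would push electron density onto C3. It expected the nitro-bearing aryl ring to make N6 the acceptor end of the azide. The forecaster concluded that charge transfer from partner B into partner A should be the main interaction.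

What shape should the transition state have? The forecaster argued that one main interaction should make the two new bonds unequal. It expected N6-C3 to be the shorter at the transition state and N9-C4 the longer. The forecaster pictured both new bonds still long and the ring only partly closed, and it concluded that the transition state would sit in the middle of the path.

What should the climb cost? The forecaster reasoned that bending the azide and the alkyne would take energy. It expected the match between the two ends, the push from the methoxy group and the pull from the nitro group to keep that cost down.

The calculation comes next, and the energies need a common footing. The level is ωB97M-V/def2-TZVP//B3LYP-D3(BJ)/def2-SVP in the gas phase, the energies are given in electronic energy and a barrier is counted from the complex of the two partners, unless something else is named.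

What does it take to bring the two partners into the shape of the transition state? The electronic distortion energy of partner A at B3LYP-D3(BJ)/def2-SVP in the gas phase, 17.9 kcal/mol, is larger than that of partner B, 7.8 kcal/mol. Against that cost stands an electronic interaction energy of -14.8 kcal/mol between the two distorted partners at the transition state at B3LYP-D3(BJ)/def2-SVP in the gas phase. The 17.9 kcal/mol of electronic energy to distort partner A, the 7.8 kcal/mol of electronic energy to distort partner B and the electronic interaction energy of -14.8 kcal/mol between them add up to the barrier of 10.9 kcal/mol in electronic energy above the separated molecules at B3LYP-D3(BJ)/def2-SVP in the gas phase.

How high is the barrier from the complex? The calculation gives a 20.8 kcal/mol barrier in electronic energy above the complex of the two partners at ωB97M-V/def2-TZVP//B3LYP-D3(BJ)/def2-SVP in the gas phase. The blind forecast of 19.0 kcal/mol for the barrier in electronic energy above the complex of the two partners at ωB97M-V/def2-TZVP//B3LYP-D3(BJ)/def2-SVP in the gas phase turned out 1.8 kcal/mol too low, which counts as a hit.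

What lies at the far end of the path? The step as a whole comes with a reaction energy of -74.5 kcal/mol in electronic energy between the minima at the two ends of the path at ωB97M-V/def2-TZVP//B3LYP-D3(BJ)/def2-SVP in the gas phase.

Where do the two new bonds stand at the saddle point? The optimised structure has N9-C4 at 2.20 Å at the transition state. The forecast of 2.35 Å for N9-C4 turned out 0.15 Å too long, which counts as a hit.

The partner bond across the ring is next, with N6-C3 at 2.20 Å in the computed geometry. The forecast of 2.15 Å for N6-C3 turned out 0.05 Å too short, which counts as a hit. N9-C4 at the transition state, 2.20 Å, and N6-C3, 2.20 Å, are about the same. The finished ring has N9-C4 at 1.37 Å at the product end of the path and N6-C3 at 1.36 Å.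

How far have the bonds come in electronic terms? The charges are IAO charges and the bond orders are of Wiberg's kind, in the IAO basis, at B3LYP-D3(BJ)/def2-SVP. Along the path the bonds change in one stage. The forming bonds show a bond order of 0.24 for N9-C4 at the transition state and a bond order of 0.29 for N6-C3. In the framework of the two partners, the calculation has a bond order of 1.42 for N9-N8, a bond order of 2.13 for N8-N6 and a bond order of 2.45 for C4-C3.

Where does that place the transition state on the path? N9-C4 has made 20% of its change in bond order, and N6-C3 has made 22% of its change in bond order. At the transition state, N6-C3 and N9-C4 are about equally far along, with a synchronicity of 0.95 at the transition state. On average the two forming bonds stand at 21% of their change in bond order at the transition state. The blind forecast that the transition state would be central does not hold: this is an early transition state.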